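Exam question: for the step `COC(=O)C[N+:6](=[CH2:4])[O-:8].CN(C)[CH:2]=[CH2:1]>>COC(=O)C[N:6]1[CH2:4][CH2:1][C@H:2](N(C)C)[O:8]1`, name the bonds that change, then follow the path from the reactant end to the product end and state where the transition state lies and in which order the new bonds form.

Answer: the bonds to be made are C4-C1 and O8-C2, two new bonds between the partners. C4-N6 drops to a single bond, and C1-C2 drops to a single bond. On the left, C4 is a methylene end, double-bonded to N6. N6 carries the formal positive charge, the negative charge sits on O8, and the third substituent on N6 is a methylene group bearing the ester group. On the right, C1 is the methylene end of the alkene and C2 carries the dimethylamino group. C4 joins C1 and O8 joins C2, so a ring of five atoms closes in the drawn product, running N6, C4, C1, C2, O8, with the dimethylamino group on C2.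

As drawn, from left to right, this step is a 1,3-dipolar cycloaddition of a nitrone to an alkene.

The path runs in one stage. Two things remain open: where on the path the transition state lies, and how the two new bonds share out their change. For the energies, unless the sentence names something else, read every energy as electronic energy at B3LYP-D3(BJ)/def2-SVP in the gas phase and every barrier as measured from the complex of the two partners. The path computed for this step runs through the endo saddle point. For the bonds, bond orders are Wiberg bond orders in the IAO basis.

The two bonds to look at are C4-C1 and O8-C2. At 24% of the stretch of the path in which the bonds change, the electronic energy at B3LYP-D3(BJ)/def2-SVP in the gas phase is 9.1 kcal/mol above the complex of the two partners, with C4-C1 at 2.34 Å (bond order 0.22), O8-C2 at 2.59 Å (0.11).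

Where does the transition state lie? 39% of the stretch of the path in which the bonds change lies before the transition state. This transition state carries a barrier that comes to 11.3 kcal/mol in electronic energy above the complex of the two partners at B3LYP-D3(BJ)/def2-SVP in the gas phase. Beside it stands a barrier that comes to 15.8 kcal/mol in electronic energy above the complex of the two partners at ωB97M-V/def2-TZVP//B3LYP-D3(BJ)/def2-SVP in the gas phase.

At that geometry, which of the two new bonds has come further? At the transition state, C4-C1 is further along than O8-C2. How far have the two forming bonds come on average? The two forming bonds have made 34% of their change in bond order at the transition state, on average: by that measure (under 40% early, over 60% late) it is early; where it lies on the way, in per cent of the stretch, is another measure.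

Do C4-C1 and O8-C2 change together or one after the other? Along the path O8-C2 lags behind C4-C1. At what points of the stretch does each bond reach its midway mark? C4-C1 has made half of its change by 42% of the stretch of the path in which the bonds change, and O8-C2 has made half of its change by 67% of that stretch.

Look again at C4-C1 and O8-C2: at 98% of the stretch of the path in which the bonds change, the electronic energy at B3LYP-D3(BJ)/def2-SVP in the gas phase is 17.3 kcal/mol below the complex of the two partners, with C4-C1 at 1.55 Å (bond order 0.98), O8-C2 at 1.62 Å (0.77). From the point at 98% of that stretch the energy has 5.7 kcal/mol yet to fall to the minimum at the product end of the path. The step has a reaction energy that comes to -23.0 kcal/mol in electronic energy between the minima at the two ends of the path at B3LYP-D3(BJ)/def2-SVP in the gas phase.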